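`C1COC([CH2:9][C:6](=[O:5])[N-:4][Cl:2])O1`

The carbonyl carbon C6 carries the oxygen O5, the anionic nitrogen N4 and the methylene carbon C9. N4 also carries the chlorine Cl2. C9 is attached to a five-membered ring, at the ring carbon that bears both ring oxygens. As drawn, the step runs `C1COC([CH2:9][C:6](=[O:5])[N-:4][Cl:2])O1>>C1COC([CH2:9][N:4]=[C:6]=[O:5])O1.[Cl-:2]`. As drawn, from left to right, this step is a Hofmann rearrangement of an N-haloamide anion to an isocyanate and a halide ion. C9-N4 forms, C9-C6 breaks, N4-Cl2 breaks and C6-N4 rises to a double bond.

The forecaster pictured one concerted motion in which C9 would slide onto N4 as chloride left. It reasoned that a primary alkyl carbon would lack a pi system to stabilise the bridging transition state. The forecaster expected chloride to be an excellent leaving group and the continuum to stabilise it strongly, which should lower the barrier. The forecaster concluded that the barrier would be typical of a concerted alkyl migration with a good leaving group. On the product side, one would expect a very stable isocyanate and a well-solvated free chloride. The forecaster reasoned that losing the weak N4-Cl2 bond and the C9-C6 bond should be repaid by the strong C9-N4 bond and a new carbon-nitrogen pi interaction. It concluded that the step would run downhill.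

For the energies that come next, barriers are counted from the reactant at its lowest located minimum; unless something else is named they are given in electronic energy, in a conductor-like polarizable continuum model of water, at ωB97M-V/def2-TZVP//B3LYP-D3(BJ)/ma-def2-SVP (with p functions on hydrogen); the geometries were optimised in that medium too. The calculation finds a barrier in electronic energy above the reactant at its lowest located minimum at ωB97M-V/def2-TZVP//B3LYP-D3(BJ)/ma-def2-SVP (with p functions on hydrogen) in a conductor-like polarizable continuum model of water that comes to 24.2 kcal/mol. The blind forecast of 25.0 kcal/mol for the barrier in electronic energy above the reactant at its lowest located minimum at ωB97M-V/def2-TZVP//B3LYP-D3(BJ)/ma-def2-SVP (with p functions on hydrogen) in a conductor-like polarizable continuum model of water came out 0.8 kcal/mol too high, which counts as a hit.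

The same saddle point also has a barrier in electronic energy above the minimum at the reactant end of the path at ωB97M-V/def2-TZVP//B3LYP-D3(BJ)/ma-def2-SVP (with p functions on hydrogen) in a conductor-like polarizable continuum model of water that comes to 24.2 kcal/mol.

The level of theory comes next. Keeping the structures of the saddle point and of the minima on both sides as B3LYP-D3(BJ)/ma-def2-SVP (with p functions on hydrogen) gave them, the barrier in electronic energy above the reactant at its lowest located minimum in a conductor-like polarizable continuum model of water is 17.9 kcal/mol at B3LYP-D3(BJ)/ma-def2-SVP (with p functions on hydrogen), 19.2 kcal/mol at B3LYP-D3(BJ)/def2-TZVP, 23.2 kcal/mol at ωB97X-D/def2-TZVP and 24.2 kcal/mol at ωB97M-V/def2-TZVP.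

Three continuum media remain to be compared for the climb. Going from the gas phase to a conductor-like polarizable continuum model of dichloromethane at B3LYP-D3(BJ)/ma-def2-SVP (with p functions on hydrogen), both on the geometries optimised in a conductor-like polarizable continuum model of water, in electronic energy, lowers the barrier, counted from the reactant at its lowest located minimum, by 4.0 kcal/mol. Next, going from the gas phase to a conductor-like polarizable continuum model of acetonitrile at B3LYP-D3(BJ)/ma-def2-SVP (with p functions on hydrogen), both on the geometries optimised in a conductor-like polarizable continuum model of water, in electronic energy, lowers the barrier, counted from the reactant at its lowest located minimum, by 4.7 kcal/mol. Finally, going from the gas phase to a conductor-like polarizable continuum model of water at B3LYP-D3(BJ)/ma-def2-SVP (with p functions on hydrogen), both on the geometries optimised in a conductor-like polarizable continuum model of water, in electronic energy, lowers the barrier, counted from the reactant at its lowest located minimum, by 4.8 kcal/mol.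

What remains is where the step leads. The step has a reaction energy in electronic energy between the minima at the two ends of the path at ωB97M-V/def2-TZVP//B3LYP-D3(BJ)/ma-def2-SVP (with p functions on hydrogen) in a conductor-like polarizable continuum model of water that comes to -37.2 kcal/mol. It also shows a reaction energy in electronic energy between the minima at the two ends of the path at B3LYP-D3(BJ)/ma-def2-SVP (with p functions on hydrogen) in a conductor-like polarizable continuum model of water that comes to -44.0 kcal/mol. It carries a reaction energy in electronic energy between the separate, relaxed molecules of the two sides at ωB97M-V/def2-TZVP//B3LYP-D3(BJ)/ma-def2-SVP (with p functions on hydrogen) in a conductor-like polarizable continuum model of water that comes to -35.0 kcal/mol. The blind forecast of -40.0 kcal/mol for the reaction energy in electronic energy between the separate, relaxed molecules of the two sides at ωB97M-V/def2-TZVP//B3LYP-D3(BJ)/ma-def2-SVP (with p functions on hydrogen) in a conductor-like polarizable continuum model of water came out 5.0 kcal/mol too low.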